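Let us take this one slowly, starting from the drawing. The reactant is `NC1OC1[CH2:8][OH:5]`. You see a three-membered ring made of two carbons and one oxygen. One ring carbon bears an amino group, the other bears a side chain of a single carbon, C8. On C8 sit a hydrogen, H8, and a hydroxyl group made of O5 and H5. The ring is the neighbour of the reacting carbon, and the amino group stands one ring atom further out.

Now the products: `NC1OC1[CH:8]=[O:5]` and `[H][H]`. What has happened? The ring and the amino group are drawn exactly as they were. The change is all in the side chain. The bond C8-H8 breaks, the bond O5-H5 breaks, and the new bond H5-H8 forms between the two departing hydrogens. C8-O5 rises to a double bond, so the alcohol end becomes an aldehyde. Here is the whole thing with labels: `NC1OC1[CH2:8][OH:5]>>NC1OC1[CH:8]=[O:5].[H][H]`.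

Count the atoms that take part: C8, O5, H5, H8. That makes four, and at the transition state the reacting atoms form a ring of four atoms.

Three questions are open. How high is the barrier? Where on the path does the transition state lie? And do the three bonds to hydrogen change in one go or in separate stages?

We need two conventions to walk the path. For the energies, the level is B3LYP-D3(BJ)/def2-SVP in the gas phase and the energies are given in electronic energy, unless something else is named; a barrier is counted from the minimum at the reactant end of the path. For the bonds, by bond order is meant the Wiberg bond order in the IAO basis, by charge the IAO charge.

Start near the reactant end and look at the two hydrogens and at the atoms that hold them. The calculation finds that 22% into the stretch of the path in which the bonds change, the electronic energy at B3LYP-D3(BJ)/def2-SVP in the gas phase stands at 74.9 kcal/mol above the minimum at the reactant end of the path; H5-H8 is 1.24 Å long (bond order 0.06), C8-H8 is 1.36 Å long (0.71), O5-H5 is 1.17 Å long (0.54).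

Where is the top? The calculation finds that the transition state lies at 44% of the stretch of the path in which the bonds change. And judged by how far the bond changes have come, the transition state is central. The height of that top is what you asked for at the start: the calculation gives a barrier of 92.2 kcal/mol in electronic energy above the minimum at the reactant end of the path at B3LYP-D3(BJ)/def2-SVP in the gas phase. On the same geometries, a second level gives a barrier of 94.1 kcal/mol in electronic energy above the minimum at the reactant end of the path at ωB97M-V/def2-TZVP//B3LYP-D3(BJ)/def2-SVP in the gas phase.

How do the bonds stand against each other at the top? For the carbon side, at the transition state, H5-H8 is less advanced than C8-H8. For the oxygen side, at the transition state, O5-H5 is further along than H5-H8.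

Is there a pause anywhere on the way? According to the calculation, along the path the bonds change in one stage. You can also ask of each bond where its own midpoint falls. For the hydroxyl bond, O5-H5 is half changed at 29% of the stretch of the path in which the bonds change. For the bond at carbon, C8-H8 is half changed at 38% of that stretch, and for the new bond, H5-H8 is half changed at 58% of that stretch.

Now go over to the product end. Look at the distance between the two hydrogens, and at how far each stands from its former partner. There the calculation finds that 99% into the stretch of the path in which the bonds change, the electronic energy at B3LYP-D3(BJ)/def2-SVP in the gas phase stands at 51.3 kcal/mol above the minimum at the reactant end of the path; H5-H8 is 0.77 Å long (bond order 0.86), C8-H8 is 1.93 Å long (0.03), O5-H5 is 1.92 Å long (0.00).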